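Take the step as drawn, `C[S@:9](=O)[O:4][CH2:7][C:5](c1cccc(C#N)c1)=[CH2:6]>>C[S:9](=O)([CH2:6][C:5](c1cccc(C#N)c1)=[CH2:7])=[O:4]`, and read off which groups sit on the reacting atoms. What does S9 carry? It carries a methyl group, an oxo oxygen and O4, and the drawing gives it a defined configuration. O4 links S9 to the methylene carbon C7. Next to C7 stands C5, which bears an aryl ring with a cyano group in the meta position and a double bond to the terminal methylene carbon C6. As drawn, from left to right, this step is a [2,3] rearrangement of an allyl sulfinate to an allyl sulfone.

Which bonds change, then? You can read that off by comparing the two sides. C6-S9 forms, and C7-O4 breaks. The double bond C6-C5 drops to a single bond, while C5-C7 rises to a double bond. O4-S9, a single bond in the reactant, rises to a double bond.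

What do you have at the saddle point? There the reacting atoms form a ring of five atoms.

And what is new in the product? The allyl unit is now attached to sulfur through C6, and C7 is its terminal methylene carbon. S9 bears C6 and two oxo oxygens, one of them O4. These two oxygens are alike as drawn, and the stereocentre of the reactant is gone.

On geometries from B3LYP-D3(BJ)/def2-SVP throughout: electronic energies in the gas phase, with barriers from the reactant at its lowest located minimum. This step's barrier is 35.8 kcal/mol at B3LYP-D3(BJ)/def2-SVP and 35.7 kcal/mol at ωB97M-V/def2-TZVP: it moves by -0.1 kcal/mol. Of its class 98 steps are computed alike: for them that move has a median of +0.7 kcal/mol, and eight of ten lie between -0.7 kcal/mol and +1.6 kcal/mol: this step lies inside that span. The steps scatter around the class's median move, +0.7 kcal/mol, by more than its size, so mind the allowance first; for a next step of this class computed alike, add the class's median to its barrier at B3LYP-D3(BJ)/def2-SVP and allow 1.4 kcal/mol either way for the barrier at ωB97M-V/def2-TZVP: no fewer than eight of ten counted steps lay within the allowance. By themselves this step's two barriers differ by 0.1 kcal/mol; the class's median added gives a sum of 36.5 kcal/mol, 0.8 kcal/mol away: within the allowance; on this step the median added makes the miss larger, not smaller. This step is itself among the 98 steps counted.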